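Step notes, straight from the drawing: `C[N:8]=[N+:6]=[N-:5].C[C:4](C)=[CH2:1]>>C[N:8]1[N:6]=[N:5][C:4](C)(C)[CH2:1]1`. On the azide `C[N:8]=[N+:6]=[N-:5]` a methyl group sits on N8, one end of the chain N8, N6, N5, and N5 at the other end carries no substituent. On the alkene `[CH2:1]=[C:4](C)C` two methyl groups sit on C4, and C1 is a methylene end. As drawn, from left to right, this step is a 1,3-dipolar cycloaddition of an azide to an alkene. The product `C[N:8]1[CH2:1][C:4](C)(C)[N:5]=[N:6]1` is a neutral ring of five atoms, three nitrogens in a row and two carbons. Two bonds form: N8-C1 joins the methyl-bearing nitrogen to the methylene end, and N5-C4 joins the unsubstituted nitrogen to the carbon with the two methyl groups. C1-C4 drops to a single bond, and N8-N6 drops to a single bond. As drawn, the azide's formal plus on N6 and formal minus on N5 are gone on the product side. The geometries come from B3LYP-D3(BJ)/def2-SVP and stay the same at both levels; the comparison is of electronic energies in the gas phase; each reaction energy is taken between the separate, relaxed molecules of the two sides. From M06-2X/def2-TZVP to ωB97M-V/def2-TZVP this step's reaction energy goes from -29.3 kcal/mol to -32.4 kcal/mol: the reaction energy shifts by -3.1 kcal/mol. Among the 636 steps counted for this class, the shift has its median at -3.4 kcal/mol; -4.0 kcal/mol to -2.8 kcal/mol holds eight of ten; this step is among those counted and lies inside that span. With a further step of this class in hand, take 3.4 kcal/mol off the value at M06-2X/def2-TZVP, and the result estimates that step's reaction energy at ωB97M-V/def2-TZVP, with a margin of 0.6 kcal/mol, as far as that span reaches from the median; such a margin covers the move from one level to the other and says nothing of the error left at the second. Applied to this step, the rule turns -29.3 kcal/mol into -32.7 kcal/mol (less 3.4 kcal/mol), where ωB97M-V/def2-TZVP gives -32.4 kcal/mol; the difference, 0.3 kcal/mol, is inside the margin.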